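In `O=CC[C@H:9]1C[NH:7]1>>O=CC[C-:9]1C[NH2+:7]1` the reacting carbon C9 carries a methylene group that leads on to an aldehyde group, and it shares a three-membered ring with the reacting nitrogen N7. This step is classed by the bonds that change in it: a hydrogen-nitrogen bond forms and a carbon-hydrogen bond breaks; the other members are steps that start from one molecule, taken from two public data sets and computed anew, that share this pattern. Of a structure only the changing bonds, and which of them have an atom in common, decide on membership; 9 non-hydrogen atoms is the largest member's size. The reactant `O=CC[C@H:9]1C[NH:7]1` is a neutral aziridine with one side chain. Its ring consists of N7, C9 and a methylene carbon. As drawn, C9 is a stereocentre with four different partners: N7, the ring methylene, the side-chain methylene and H9. The aldehyde carbon lies two bonds away from C9. N7 has three partners in the reactant: C9, the ring methylene and a hydrogen of its own. It carries a free pair of electrons and no formal charge. In this step C9-H9 breaks and N7-H9 forms. The old and new partners of H9 are directly bonded to each other, so the hydrogen changes between ring neighbours. The product `O=CC[C-:9]1C[NH2+:7]1` is new at two atoms. C9 now bears a formal negative charge and no hydrogen, and N7 bears a formal positive charge and two hydrogens, one of them H9. The two opposite charges stand on adjacent atoms, and the molecule as a whole is still neutral. The two barriers are taken from the minimum at the reactant end of the path; one level serves throughout, B3LYP-D3(BJ)/def2-SVP, for geometries and harmonic frequencies too; free energies are for an ideal gas at 1 atm, 298.15 K; in this class one molecule passes through the saddle point. To reach a free energy of activation the electronic barrier is corrected for zero-point energy, for thermal enthalpy and, through minus the temperature times its change, for entropy. -3.4 kcal/mol: that is the correction of this step, whose barrier is 77.8 kcal/mol in electronic energy and 74.4 kcal/mol in free energy. 197 steps of the class are counted: their median correction is -3.7 kcal/mol, and four of five run from -4.4 kcal/mol to -3.0 kcal/mol; this step's correction lies inside that range. To estimate a further step of this class, take 3.7 kcal/mol off its electronic barrier and expect to be within 0.7 kcal/mol, as for at least four in five counted steps. Checked on this step itself: 74.1 kcal/mol from the rule, 74.4 kcal/mol from the calculation, a distance of 0.3 kcal/mol, inside the margin.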